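We have the step on the board: `C[C-:7]([CH:9]=[CH2:5])[N+:6](c1cccc(C#N)c1)=[CH2:2]>>C[C:7]1=[CH:9][CH2:5][CH2:2][N:6]1c1cccc(C#N)c1`. C7 carries the formal minus charge, and it holds a methyl group, the vinyl group made of C9 and C5, and N6. N6 carries the formal plus charge, a phenyl ring with a cyano group in the meta position, and a double bond to the methylene end C2. Read from C2 to C5, the chain runs through N6, C7 and C9.

As drawn, from left to right, this step is a 1,5-electrocyclisation of a C-vinyl azomethine ylide.

The new bond C2-C5 forms. N6-C2 drops to a single bond, C9-C5 drops to a single bond, and C7-C9 rises to a double bond. The product has a five-membered ring and carries no formal charges.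

Now the questions for this morning. How high is the saddle point of this closure? And when we say "the barrier", which number do we mean: where does it stand as we walk from one kind of energy to the next?

We fix our convention now: what follows is electronic energy at ωB97M-V/def2-TZVP on geometries from B3LYP-D3(BJ)/def2-SVP in the gas phase, with each barrier counted from the reactant at its lowest located minimum, wherever nothing else is named. The closure of C2-C5 meets a 9.5 kcal/mol barrier above the reactant at its lowest located minimum, in electronic energy at ωB97M-V/def2-TZVP//B3LYP-D3(BJ)/def2-SVP in the gas phase.

That is our starting point, and we take the kinds of energy one at a time. With the zero-point term included, the board carries a 9.5 kcal/mol barrier above the reactant at its lowest located minimum, in electronic energy with zero-point energy at ωB97M-V/def2-TZVP//B3LYP-D3(BJ)/def2-SVP in the gas phase. Enthalpy is the next stop, and there the calculation has an 8.9 kcal/mol barrier above the reactant at its lowest located minimum, in enthalpy at ωB97M-V/def2-TZVP//B3LYP-D3(BJ)/def2-SVP in the gas phase.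

Then we turn to free energy. The harmonic treatment gives a 10.8 kcal/mol barrier above the reactant at its lowest located minimum, in free energy (harmonic, 1 atm) at ωB97M-V/def2-TZVP//B3LYP-D3(BJ)/def2-SVP in the gas phase. With the low modes handled after Grimme, we write down a 10.3 kcal/mol barrier above the reactant at its lowest located minimum, in free energy (low modes after Grimme, 1 atm) at ωB97M-V/def2-TZVP//B3LYP-D3(BJ)/def2-SVP in the gas phase.

One choice remains on our list. The standard state of a free energy for a dissolved species is the reference concentration at which that species is counted. On the molar standard state, the harmonic treatment stands at a 10.8 kcal/mol barrier above the reactant at its lowest located minimum, in free energy (harmonic, 1 M) at ωB97M-V/def2-TZVP//B3LYP-D3(BJ)/def2-SVP in the gas phase. The Grimme treatment of the low modes, on that same standard state, stands at a 10.3 kcal/mol barrier above the reactant at its lowest located minimum, in free energy (low modes after Grimme, 1 M) at ωB97M-V/def2-TZVP//B3LYP-D3(BJ)/def2-SVP in the gas phase.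

Where does the step lead? The closure ends with a reaction energy that comes to -54.0 kcal/mol between the minima at the two ends of the path, in electronic energy at ωB97M-V/def2-TZVP//B3LYP-D3(BJ)/def2-SVP in the gas phase. The same pair of minima has a reaction energy that comes to -48.4 kcal/mol between the minima at the two ends of the path, in electronic energy at B3LYP-D3(BJ)/def2-SVP in the gas phase.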